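The bonds to make and break come straight off the drawing of `C/[N:4]=[CH:9]\N.N[NH:3][CH:6]=O>>C[N:4]([C@@H:9](N)[CH:6]=O)[NH:3]N`: C9-C6 forms, N4-N3 forms, N3-C6 breaks, and C9-N4 drops to a single bond. Look at what each molecule brings. One starting molecule carries a methyl group on N4 and an amino group on C9, with N4 and C9 joined by a double bond. The other has N3 bonded to an amino group and to C6, and C6 is the carbon of a formyl group. In the product, C6 is bonded to C9 and N3 is bonded to N4, while the methyl group and both amino groups stay on the atoms that held them. So the formyl group has moved from a nitrogen to a carbon, and the nitrogen it left has taken up the other end of the old double bond. Read as a synthetic chemist reads it, the double bond of one molecule has been inserted into the nitrogen-carbon single bond of the other.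

At the saddle point the reacting atoms form a ring of four atoms: N4, C9, C6 and N3. The calculation located that saddle point, and the minima on both sides, at B3LYP-D3(BJ)/def2-SVP in gas phase. Every other level used here is a single point on those structures.

What a chemist wants from all this is the price of the step. How high is the climb to this saddle point? And how far does that number differ when the level changes and the structures stay as they are?

For what comes, energies are given in electronic energy at B3LYP-D3(BJ)/def2-SVP in the gas phase, unless something else is named, and a barrier is counted from the separated molecules. The geometry's own level puts the step at a 73.7 kcal/mol barrier in electronic energy above the separated molecules at B3LYP-D3(BJ)/def2-SVP in the gas phase. The first of the single points gives a 79.2 kcal/mol barrier in electronic energy above the separated molecules at B3LYP/def2-SVP//B3LYP-D3(BJ)/def2-SVP in the gas phase. Next comes an 83.7 kcal/mol barrier in electronic energy above the separated molecules at M06-2X/def2-TZVP//B3LYP-D3(BJ)/def2-SVP in the gas phase. The third single point gives an 82.1 kcal/mol barrier in electronic energy above the separated molecules at ωB97M-V/def2-TZVP//B3LYP-D3(BJ)/def2-SVP in the gas phase.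

Now each of these, taken in the same order, against the level that found the structures. Set against B3LYP-D3(BJ)/def2-SVP, B3LYP/def2-SVP//B3LYP-D3(BJ)/def2-SVP raises the barrier, counted from the separated molecules, by 5.5 kcal/mol, both in electronic energy in the gas phase. Next, set against B3LYP-D3(BJ)/def2-SVP, M06-2X/def2-TZVP//B3LYP-D3(BJ)/def2-SVP raises the barrier, counted from the separated molecules, by 10.0 kcal/mol, both in electronic energy in the gas phase. And for the third single point, set against B3LYP-D3(BJ)/def2-SVP, ωB97M-V/def2-TZVP//B3LYP-D3(BJ)/def2-SVP raises the barrier, counted from the separated molecules, by 8.4 kcal/mol, both in electronic energy in the gas phase.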